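`O=[S@:9](c1ccccn1)[O:8][CH2:4][C:7]#[CH:2]`

We begin with a ring of five atoms, the reacting atoms at the transition state: S9, O8, C4, C7 and C2. Let us put the step on the board as drawn: `O=[S@:9](c1ccccn1)[O:8][CH2:4][C:7]#[CH:2]>>O=[S@@:9](c1ccccn1)([CH:2]=[C:7]=[CH2:4])=[O:8]`. We read the left side along the chain. S9 carries a pyridyl ring, a terminal oxygen and O8. O8 is bonded to the methylene carbon C4, C4 is bonded to C7, and C7 is joined by a triple bond to the terminal carbon C2, which holds one hydrogen. Now the right side. C2 is bonded to S9, and C4 has parted from O8. So C2-S9 forms and C4-O8 breaks in the same step. C7-C4 rises to a double bond, O8-S9 rises to a double bond, and C2-C7, drawn triple on the left, is drawn double on the right. Sulfur now has two oxygens and two carbons around it. The step drawn here, read from left to right, is a [2,3] rearrangement of a propargyl sulfinate to an allenyl sulfone.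

How high is the saddle point above the reactant? When we quote "the barrier" of this one saddle point, which number do we mean, and what stands behind it? If the structures stay put and the level alone changes, how far does the number move?

We need a convention before any figure goes on the board. The setting, unless another is named: electronic energy, ωB97M-V/def2-TZVP//B3LYP-D3(BJ)/def2-SVP, the gas phase; a barrier is measured from the reactant at its lowest located minimum. For our saddle point the calculation finds a 30.4 kcal/mol barrier above the reactant at its lowest located minimum, in electronic energy at ωB97M-V/def2-TZVP//B3LYP-D3(BJ)/def2-SVP in the gas phase.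

Now we hold every structure fixed and change the level that evaluates it. With the saddle point and the minima on both sides kept as optimised at B3LYP-D3(BJ)/def2-SVP, the barrier in electronic energy above the reactant at its lowest located minimum in the gas phase comes to 35.1 kcal/mol at B3LYP-D3(BJ)/def2-SVP, 31.8 kcal/mol at B3LYP/6-31G(d), 37.0 kcal/mol at M06-2X/6-31G(d), 36.2 kcal/mol at ωB97X-D/6-311+G(d,p) and 30.4 kcal/mol at ωB97M-V/def2-TZVP. Each of these can also be read against the level that produced the geometries. With B3LYP-D3(BJ)/def2-SVP as the reference, B3LYP/6-31G(d)//B3LYP-D3(BJ)/def2-SVP gives a barrier, counted from the reactant at its lowest located minimum, that is 3.3 kcal/mol lower, in electronic energy in the gas phase. Next in the row, with B3LYP-D3(BJ)/def2-SVP as the reference, M06-2X/6-31G(d)//B3LYP-D3(BJ)/def2-SVP gives a barrier, counted from the reactant at its lowest located minimum, that is 1.9 kcal/mol higher, in electronic energy in the gas phase. Then, with B3LYP-D3(BJ)/def2-SVP as the reference, ωB97X-D/6-311+G(d,p)//B3LYP-D3(BJ)/def2-SVP gives a barrier, counted from the reactant at its lowest located minimum, that is 1.1 kcal/mol higher, in electronic energy in the gas phase.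

Where does the step lead? We turn to the right side of the board, the allenyl sulfone `C=C=CS(=O)(=O)c1ccccn1`. The step has a -13.0 kcal/mol reaction energy between the minima at the two ends of the path, in electronic energy at ωB97M-V/def2-TZVP//B3LYP-D3(BJ)/def2-SVP in the gas phase. The same two minima show a -0.9 kcal/mol reaction energy between the minima at the two ends of the path, in electronic energy at B3LYP-D3(BJ)/def2-SVP in the gas phase.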